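In `O=[C:3]=[CH:7]Br.COC(OC)[CH:2]=[O:9]>>COC(OC)[C@H:2]1[C@H:7](Br)[C:3](=O)[O:9]1`, two bonds have to be made, C7-C2 and C3-O9, and two bonds already in place, C7-C3 and C2-O9, each drop to a single bond. As drawn, from left to right, this step is a [2+2] cycloaddition of a ketene with a carbonyl compound to a beta-lactone.

Now look at the two molecules in front of you. What is the ketene here? It is bromoketene, `O=[C:3]=[CH:7]Br`. C3 bears both of its double bonds, one to its oxygen and one to C7. C7 is the end carbon of the molecule, and it bears one hydrogen and one bromine.

And the carbonyl compound? It is dimethoxyacetaldehyde, `COC([CH:2]=[O:9])OC`, an aldehyde. C2 is the carbonyl carbon, double-bonded to O9. It bears one hydrogen and a dimethoxymethyl group, a carbon with two methoxy groups and a hydrogen of its own. None of the bonds in that group stands among the bonds that change.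

Which atom meets which? Read across the labels. C7 of the ketene bonds to the carbonyl carbon C2, and C3 of the ketene bonds to the carbonyl oxygen O9. So one new bond joins carbon to carbon, and the other joins carbon to oxygen. The oxygen on C3 takes no part in these changes, and it keeps its double bond to C3 in the drawn product.

What is new in the product, `COC(OC)[C@@H:2]1[O:9][C:3](=O)[C@H:7]1Br`? You get a four-membered ring of C2, C7, C3 and O9, closed by C7-C2 and C3-O9. Within that ring, C3 is now the carbonyl carbon of a cyclic ester, C7 bears bromine and hydrogen, and C2 bears hydrogen and the dimethoxymethyl group. The drawing gives both C2 and C7 a defined configuration.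

B3LYP-D3(BJ)/def2-SVP for energies, geometries and harmonic frequencies alike, ideal gases at 298.15 K and 1 atm each; in this class two molecules meet at the saddle point, and barriers count from the separated molecules. The Gibbs free energy of activation is the electronic barrier plus the changes in zero-point energy and thermal enthalpy, plus the entropy term, which is minus the temperature times the change in entropy. This reaction's barrier: 11.4 kcal/mol in electronic energy, 26.2 kcal/mol in free energy; the correction is +14.8 kcal/mol. The entropy term alone comes to +13.8 kcal/mol: at the saddle point two molecules move as one unit, and free motion has turned into vibration. In the 380 reactions counted for this class the median correction is +14.2 kcal/mol, four in five from +13.6 kcal/mol to +15.1 kcal/mol; here it lies inside that range. Adding 14.2 kcal/mol to the electronic barrier of each of these reactions gave the one in free energy to within 0.9 kcal/mol in at least four cases in five: the margin to keep. Here: 25.6 kcal/mol by the sum, 26.2 kcal/mol by the calculation: 0.6 kcal/mol apart, inside the margin.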